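The ring of atoms is where I look: in `CC[N+:8](=[CH2:7])[O-:4].CC(=O)OCC[C:3]#[CH:6]>>CC[N:8]1[CH2:7][CH:6]=[C:3](CCOC(C)=O)[O:4]1`, the reacting atoms at the saddle point form a ring of five, C7, N8, O4, C3 and C6. As drawn, from left to right, this step is a 1,3-dipolar cycloaddition of a nitrone to an alkyne.

On the left, N8 carries the ethyl group and a formal plus charge, O4 carries a formal minus charge, and C7 is the methylene end. In the alkyne, C6 is the end carbon with its hydrogen, and C3 bears the two-carbon chain that ends in the ester group. Two bonds form, C7-C6 and O4-C3. C7-N8 drops to a single bond. C6-C3 is drawn triple on the left and double on the right, in the product `CCN1CC=C(CCOC(C)=O)O1`.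

Anyone planning this ring closure wants a barrier, and wants to know how much that number depends on the level chosen. The saddle point and the minima on both sides were optimised at B3LYP-D3(BJ)/def2-SVP, and every other level here is a single point on those geometries. How high is the barrier at each of them? How far apart do the levels put it? Energies are given in electronic energy at B3LYP-D3(BJ)/def2-SVP in the gas phase and a barrier is counted from the separated molecules, unless something else is named.

Start with the shifts, one level at a time. Set against B3LYP-D3(BJ)/def2-SVP, PBE0-D3(BJ)/def2-TZVP//B3LYP-D3(BJ)/def2-SVP raises the barrier, counted from the separated molecules, by 4.3 kcal/mol; both barriers are in electronic energy in the gas phase. Next in the row, set against B3LYP-D3(BJ)/def2-SVP, ωB97X-D/6-311+G(d,p)//B3LYP-D3(BJ)/def2-SVP raises the barrier, counted from the separated molecules, by 6.5 kcal/mol; both barriers are in electronic energy in the gas phase. For the third single point, set against B3LYP-D3(BJ)/def2-SVP, ωB97X-D/def2-TZVP//B3LYP-D3(BJ)/def2-SVP raises the barrier, counted from the separated molecules, by 8.3 kcal/mol; both barriers are in electronic energy in the gas phase.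

For the barriers themselves, on the geometries optimised at B3LYP-D3(BJ)/def2-SVP, the saddle point's and those of the minima on both sides, the barrier in electronic energy above the separated molecules in the gas phase comes to 5.0 kcal/mol at B3LYP-D3(BJ)/def2-SVP, 3.9 kcal/mol at PBE0-D3(BJ)/def2-SVP, 9.3 kcal/mol at PBE0-D3(BJ)/def2-TZVP, 11.5 kcal/mol at ωB97X-D/6-311+G(d,p) and 13.3 kcal/mol at ωB97X-D/def2-TZVP.

Now the whole step, from the two starting molecules to the closed product. The step comes out with a reaction energy of -53.5 kcal/mol in electronic energy between the separate, relaxed molecules of the two sides at B3LYP-D3(BJ)/def2-SVP in the gas phase. The next single point gives a reaction energy of -60.8 kcal/mol in electronic energy between the separate, relaxed molecules of the two sides at PBE0-D3(BJ)/def2-SVP//B3LYP-D3(BJ)/def2-SVP in the gas phase. Then comes a reaction energy of -53.6 kcal/mol in electronic energy between the separate, relaxed molecules of the two sides at PBE0-D3(BJ)/def2-TZVP//B3LYP-D3(BJ)/def2-SVP in the gas phase. After that stands a reaction energy of -51.3 kcal/mol in electronic energy between the separate, relaxed molecules of the two sides at ωB97X-D/6-311+G(d,p)//B3LYP-D3(BJ)/def2-SVP in the gas phase. The row closes with a reaction energy of -50.6 kcal/mol in electronic energy between the separate, relaxed molecules of the two sides at ωB97X-D/def2-TZVP//B3LYP-D3(BJ)/def2-SVP in the gas phase.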